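Question: in `[H]/[N:8]=[CH:7]\N.O=[CH:2][CH3:6]>>N[CH:7]([NH:8][CH:2]=O)[CH3:6]`, where C7-C6 and N8-C2 have to be made and C6-C2 has to be broken, what barrier do two calculations on one set of geometries give, and what allowance does that leave for a next step of this kind? A carbon-carbon bond forms, a carbon-nitrogen bond forms, a carbon-carbon bond breaks and a carbon-nitrogen double bond becomes a single bond: this pattern the step shares with the other members of its class, steps that start from two molecules, all from a public data set, all recomputed alike. In the steps of one class the same bonds change and the same ones share an atom; the members have at most 10 non-hydrogen atoms.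

Answer: `[H]/[N:8]=[CH:7]\N` is formamidine: C7 carries one hydrogen and an amino group and stands in a double bond to N8, which carries one hydrogen. `[CH3:6][CH:2]=O` is acetaldehyde: C2 carries one hydrogen, a double bond to oxygen and the methyl group, whose carbon is C6. Both molecules are neutral and open-chain as drawn. C7-N8 drops to a single bond. The methyl group passes from C2 to C7, and N8 takes its place on C2. At the saddle point the reacting atoms C7, N8, C2 and C6 form a ring of four atoms. In the product, `[CH3:6][CH:7](N)[NH:8][CH:2]=O`, C7 is a saturated carbon that bears the methyl group beside its amino group and hydrogen, N8 is an amide nitrogen, and C2 is the carbonyl carbon of a formamide group.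

Electronic energies in the gas phase, barriers from the separated molecules; both levels on geometries from B3LYP-D3(BJ)/def2-SVP. +0.5 kcal/mol: by so much this step's barrier moves from M06-2X/def2-TZVP, 60.2 kcal/mol, to ωB97M-V/def2-TZVP, 60.7 kcal/mol. The class's own record, 44 steps computed alike: a median move of +0.6 kcal/mol, eight of ten from -0.8 kcal/mol to +1.2 kcal/mol: this step lies inside that span. The class's median move, +0.6 kcal/mol, is smaller than the allowance, so it is the allowance that counts; the barrier at ωB97M-V/def2-TZVP of a next step computed alike is estimated by its barrier at M06-2X/def2-TZVP with the class's median added, give or take 1.4 kcal/mol: the sum lay that near in eight of ten or more of the steps counted. Left as it stands, this step's 60.2 kcal/mol at M06-2X/def2-TZVP lies 0.5 kcal/mol from its barrier at ωB97M-V/def2-TZVP; once the median is added the distance is 0.1 kcal/mol (the sum: 60.8 kcal/mol): within the allowance. This step belongs to the 44 steps counted.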